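`Fc1ccc([C:8]#[N+:9][O-:3])cc1.C1CC1[C:4]#[CH:7]>>Fc1ccc(-[c:8]2[n:9][o:3][cH:7][c:4]2C2CC2)cc1`

`C=C[C:8]#[N+:9][O-:3].C1CC1[C:4]#[CH:7]>>C=C[c:8]1[n:9][o:3][cH:7][c:4]1C1CC1`

Read from left to right, both reactions drawn here are of one class: each is a 1,3-dipolar cycloaddition of a nitrile oxide to an alkyne.

The one change between the two structures is the group on C8: the 4-fluorophenyl member carries a 4-fluorophenyl ring there, the vinyl member a vinyl group. In the 4-fluorophenyl member, a benzene ring is joined to C8 through one ring carbon, and the fluorine stands para to that link. In the vinyl member, C8 is joined to one carbon of a carbon-carbon double bond, whose other end is a methylene end. The changed group stands directly on C8, an atom that gains a bond.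

The rest of the drawing is common to both reactions. In each nitrile oxide, C8 is triple-bonded to N9 and N9 is bonded to O3, with a formal positive charge on N9 and a formal negative charge on O3. The partner in both reactions is ethynylcyclopropane, a terminal alkyne: C4 carries the cyclopropyl group, C7 carries a hydrogen, and a triple bond joins them. Two bonds form, C8-C4 and O3-C7. As drawn, no bond breaks: C8 stays bonded to N9, C4 stays bonded to C7, and N9 stays bonded to O3. Each product is an isoxazole without formal charges, a ring of five atoms running O3, N9, C8, C4, C7, with the substituents on C8 and C4 as in the reactants and the hydrogen on C7.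

Two barriers that lie 1.0 kcal/mol or less apart count as too close to call; electronic energy and the gas phase apply to every barrier here; the energies at both levels rest on the geometries optimised at B3LYP-D3(BJ)/def2-SVP; the zero of both barriers is the separated molecules.

The barriers at M06-2X/def2-TZVP are 19.3 kcal/mol for the 4-fluorophenyl member and 20.5 kcal/mol for the vinyl member: the two lie 1.2 kcal/mol apart, and the 4-fluorophenyl member has the lower barrier.

At ωB97M-V/def2-TZVP, the 4-fluorophenyl member has a barrier of 15.6 kcal/mol and the vinyl member one of 17.2 kcal/mol: the 4-fluorophenyl member has the lower barrier, by 1.6 kcal/mol.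

Set against M06-2X/def2-TZVP, ωB97M-V/def2-TZVP moves the 4-fluorophenyl member's barrier by -3.7 kcal/mol and the vinyl member's by -3.3 kcal/mol: the gap (the vinyl member's barrier less the 4-fluorophenyl member's) goes from +1.2 kcal/mol to +1.6 kcal/mol and so moves by 0.4 kcal/mol.

Across 343 counted pairs of 235 reactions in this class, 3.1 kcal/mol is the median size of a barrier's move and 0.2 kcal/mol that of a gap's; eight of ten gaps move by 0.5 kcal/mol or less; taken over the 170 pairs whose gap is called at M06-2X/def2-TZVP: the same order at ωB97M-V/def2-TZVP in 153, the other order in none, too close to call in 17; this pair is one of those counted.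

Where a further pair of the class comes in, carry the gap over from M06-2X/def2-TZVP to ωB97M-V/def2-TZVP unchanged and allow 0.5 kcal/mol, which covers eight cases of ten; a single barrier is another matter: its median move, 3.1 kcal/mol, is at least twice the gap's, 0.2 kcal/mol; these numbers leave aside how near either level comes to the truth.

Here the gap moves by 0.4 kcal/mol, which is within the allowance of 0.5 kcal/mol; the pair's order holds: the 4-fluorophenyl member has the lower barrier at M06-2X/def2-TZVP and at ωB97M-V/def2-TZVP.

How often such an estimate holds was counted on some computed cases of the class; for further cases it may hold less often.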